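Look at what sits around the reacting atoms in `CC[n:2]1[n:8][c:9](COC)[o:4][c:7]1=O`: an ethyl group on N2, a methoxymethyl group on C9, and a carbonyl oxygen on C7. You can also read off the neighbours in the ring: N8 stands between N2 and C9, and O4 stands between C9 and C7. The ring has five atoms.

Now take the whole step as drawn: `CC[n:2]1[n:8][c:9](COC)[o:4][c:7]1=O>>CC[N-:2][N+:8]#[C:9]COC.O=[C:7]=[O:4]`. As drawn, from left to right, this step is a loss of carbon dioxide from a 1,3,4-oxadiazol-2(3H)-one to a nitrile imine. What has to go? Two bonds break, C9-O4 and N2-C7, and the drawing marks no new bond between separate atoms. On the right, N8 and C9 are joined by a triple bond, N2 carries a formal negative charge, and C7-O4 rises to a double bond.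

What should you expect from these structures alone? The forecaster reasoned that two bonds would be stretched with nothing formed to repay the cost until the fragments acquire their own pi systems. That stretching should set the barrier. The forecaster expected C9-O4 to give way first because the N8 lone pair could push into C9. The forecaster argued that N2-C7 would resist until C9-O4 was largely gone because the N2 lone pair would be shared with the C7 carbonyl. The forecaster pictured a single saddle with no intermediate. That transition state should be central.

Now walk the path from the reactant end. By bond order is meant the Wiberg bond order in the IAO basis. The setting, unless another is named: electronic energy, B3LYP-D3(BJ)/def2-SVP, the gas phase, with a barrier measured from the minimum at the reactant end of the path. Keep your eye on C9-O4 and N2-C7: once 24% of the stretch of the path in which the bonds change lies behind, the electronic energy at B3LYP-D3(BJ)/def2-SVP in the gas phase has come to 40.3 kcal/mol above the minimum at the reactant end of the path; C9-O4 measures 1.96 Å (bond order 0.56), N2-C7 measures 1.47 Å (0.92).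

Where does the transition state lie? The transition state is reached at 52% of the stretch of the path in which the bonds change. The blind forecast that the transition state would be central does not hold: early or late is judged here by the bond orders: on average the two breaking bonds have come 69% of their way at the transition state (early under 40%, late over 60%), which makes it late; the place on the way, in per cent of the stretch, is a second measure.

How high is that saddle? The calculation gives a 58.4 kcal/mol barrier at ωB97M-V/def2-TZVP//B3LYP-D3(BJ)/def2-SVP in the gas phase, in electronic energy, above the minimum at the reactant end of the path. Beside it stands a 52.4 kcal/mol barrier at B3LYP-D3(BJ)/def2-SVP in the gas phase, in electronic energy, above the minimum at the reactant end of the path. The blind forecast of 38.0 kcal/mol for the barrier in electronic energy above the minimum at the reactant end of the path at B3LYP-D3(BJ)/def2-SVP in the gas phase lies 14.4 kcal/mol under the calculated value.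

Do the bonds change together or one after the other? The blind forecast that C9-O4 would change before N2-C7 along the path holds: along the path C9-O4 changes before N2-C7. Put figures on the two bonds: C9-O4 is half changed at 26% of the stretch of the path in which the bonds change, and N2-C7 is half changed at 54% of that stretch.

And how many stages does the path run in? The blind forecast that the path would run in one stage holds: along the path the bonds change in one stage.

Return to C9-O4 and N2-C7 once more: once 100% of the stretch of the path in which the bonds change lies behind, the electronic energy at B3LYP-D3(BJ)/def2-SVP in the gas phase has come to 45.9 kcal/mol above the minimum at the reactant end of the path; C9-O4 measures 3.02 Å (bond order 0.01), N2-C7 measures 2.24 Å (0.14). From the point at 100% of that stretch the energy has 5.6 kcal/mol yet to fall to the minimum at the product end of the path. The step has a reaction energy of 40.3 kcal/mol at B3LYP-D3(BJ)/def2-SVP in the gas phase, in electronic energy, between the minima at the two ends of the path.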